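`COc1ccccc1[C@@H:3]([CH3:9])[O:5][CH:2]=[O:6]>>COc1ccccc1[CH:3]=[CH2:9].[O:5]=[CH:2][OH:6]`

`CC(=O)c1ccc([C@@H:3]([CH3:9])[O:5][CH:2]=[O:6])cc1>>CC(=O)c1ccc([CH:3]=[CH2:9])cc1.[O:5]=[CH:2][OH:6]`

The two reactions drawn here belong to one class: read from left to right, each is an ester pyrolysis (syn elimination of an acid from a carboxylic or carbonic ester).

Only one thing differs between the two drawings: the aryl group on C3, which is 2-methoxyphenyl in the 2-methoxyphenyl member and 4-acetylphenyl in the 4-acetylphenyl member. Each reactant is a formate ester of a secondary alcohol. C3 carries the aryl group, a hydrogen, the methyl carbon C9 and the ester oxygen O5; O5 is bonded to the formyl carbon C2, and C2 is double-bonded to O6. The reacting atoms are the same in both members, so the bond changes need telling only once. H9 moves from C9 to O6: H9-C9 breaks and H9-O6 forms. C3-O5 breaks in the same step. In the drawings, C9-C3 rises to a double bond, O5-C2 rises to a double bond and C2-O6 drops to a single bond. H9, C9, C3, O5, C2 and O6 make up the ring of six reacting atoms at the transition state. The aryl group is bonded directly to C3, one end of the breaking C3-O5 bond. In the 2-methoxyphenyl member the methoxy group stands on the ring carbon adjacent to the one bonded to C3; in the 4-acetylphenyl member the acetyl group stands on the ring carbon opposite it. The products are formic acid, common to both members, and the alkene that keeps the aryl group on C3.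

Both members' barriers are counted from the reactant at its lowest located minimum; both media are asked on one set of geometries, optimised in the gas phase; the kind of energy and the level stay the same throughout: electronic energy, at B3LYP-D3(BJ)/def2-SVP; gaps of 1.0 kcal/mol or less are left uncalled.

In the gas phase, the 2-methoxyphenyl member has a barrier of 43.0 kcal/mol and the 4-acetylphenyl member one of 43.8 kcal/mol: 0.8 kcal/mol apart, and so too close to call.

In a conductor-like polarizable continuum model of acetonitrile one finds a barrier of 39.8 kcal/mol for the 2-methoxyphenyl member and of 42.4 kcal/mol for the 4-acetylphenyl member; the 2-methoxyphenyl member's is the lower by 2.6 kcal/mol.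

From the gas phase to the conductor-like model of acetonitrile the 2-methoxyphenyl member's barrier moves by -3.2 kcal/mol and the 4-acetylphenyl member's by -1.4 kcal/mol; the gap, the 4-acetylphenyl member's barrier less the 2-methoxyphenyl member's, goes from +0.8 kcal/mol to +2.6 kcal/mol: a move of 1.8 kcal/mol.

Among 157 counted pairs that 169 reactions of the class form, 0.6 kcal/mol is the median size of a barrier's move and 0.6 kcal/mol that of a gap's; eight of ten gaps move by 1.4 kcal/mol or less; of the 105 pairs whose gap is called in the gas phase, the order is kept in the conductor-like model of acetonitrile by 99, turned round by none and too close to call for 6; this pair is one of those counted.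

Should a further pair of this class come up, the estimate of the gap in the conductor-like model of acetonitrile is the gap in the gas phase, to within 1.4 kcal/mol in eight cases of ten; a barrier by itself moves by 0.6 kcal/mol in the median, no further than a gap (0.6 kcal/mol); these numbers leave aside how near the continuum model comes to the truth.

With 1.8 kcal/mol, the move of this pair's gap lies beyond the 1.4 kcal/mol that eight of ten keep; the order of the two is too close to call in the gas phase and called in the conductor-like model of acetonitrile, with the 2-methoxyphenyl member the lower.

How often such an estimate holds was counted on some computed cases of the class; for further cases it may hold less often.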